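Notes to self on one saddle point and its many barriers.

Start from the drawing: `COC[c:5]1nc[cH:2][n:1][n:3]1.Fc1ccc([C:4]#[CH:7])cc1>>COC[c:5]1nc[cH:2][c:4](-c2ccc(F)cc2)[cH:7]1.[N:1]#[N:3]`. In the ring, C5 carries the methoxymethyl group and has the unlabelled ring nitrogen as a neighbour, while C2 carries a hydrogen. N3 stands between C5 and N1, and N1 stands between N3 and C2. On the alkyne, C4 carries the fluorophenyl group and C7 carries a hydrogen. Now the bonds: C5-C7 forms, C2-C4 forms, C5-N3 breaks and N1-C2 breaks. The alkyne end with the hydrogen therefore meets the ring carbon with the methoxymethyl group, and the aryl end meets the ring carbon with the hydrogen.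

The step drawn here, read from left to right, is a Diels-Alder reaction of a triazine or pyridazine with an alkyne in which dinitrogen leaves in the same kinetic step.

From the saddle point the path followed at this level leads down to the aromatic ring and dinitrogen and passes the bicyclic adduct's geometry without stopping at a minimum.

How high is the barrier at this one saddle point? What happens to that number when the kind of energy changes, and what happens when the level changes on the same geometries?

What follows is electronic energy at ωB97M-V/def2-TZVP on geometries from B3LYP-D3(BJ)/def2-SVP in the gas phase, with each barrier counted from the separated molecules, wherever nothing else is named. The climb to the saddle point is a barrier that comes to 21.2 kcal/mol in electronic energy above the separated molecules at ωB97M-V/def2-TZVP//B3LYP-D3(BJ)/def2-SVP in the gas phase.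

Now one kind of energy at a time. Moving one kind along, the saddle point shows a barrier that comes to 21.8 kcal/mol in electronic energy with zero-point energy above the separated molecules at ωB97M-V/def2-TZVP//B3LYP-D3(BJ)/def2-SVP in the gas phase. As a shift, at B3LYP-D3(BJ)/def2-SVP in the gas phase, electronic energy with zero-point energy in place of electronic energy moves the barrier, counted from the separated molecules, by 0.6 kcal/mol: the two values count as about the same. For the next kind, the climb comes out as a barrier that comes to 21.3 kcal/mol in enthalpy above the separated molecules at ωB97M-V/def2-TZVP//B3LYP-D3(BJ)/def2-SVP in the gas phase. As a shift, at B3LYP-D3(BJ)/def2-SVP in the gas phase, enthalpy in place of electronic energy moves the barrier, counted from the separated molecules, by 0.1 kcal/mol: the two values count as about the same. Then the same saddle point carries a barrier that comes to 34.7 kcal/mol in free energy (harmonic, 1 atm) above the separated molecules at ωB97M-V/def2-TZVP//B3LYP-D3(BJ)/def2-SVP in the gas phase. As a shift, at B3LYP-D3(BJ)/def2-SVP in the gas phase, free energy (harmonic, 1 atm) in place of electronic energy raises the barrier, counted from the separated molecules, by 13.5 kcal/mol. Changing the treatment of the low modes gives a barrier that comes to 35.7 kcal/mol in free energy (low modes after Grimme, 1 atm) above the separated molecules at ωB97M-V/def2-TZVP//B3LYP-D3(BJ)/def2-SVP in the gas phase.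

One choice remains, the standard state. The standard state of a free energy for dissolved molecules is the reference concentration at which every species is taken, so the value belongs to that concentration. The harmonic treatment now gives a barrier that comes to 32.8 kcal/mol in free energy (harmonic, 1 M) above the separated molecules at ωB97M-V/def2-TZVP//B3LYP-D3(BJ)/def2-SVP in the gas phase. The low-mode treatment now gives a barrier that comes to 33.8 kcal/mol in free energy (low modes after Grimme, 1 M) above the separated molecules at ωB97M-V/def2-TZVP//B3LYP-D3(BJ)/def2-SVP in the gas phase.

That finishes the kinds of energy. Next comes the other axis: the geometries stay, and only the level used for the energy changes.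

With the saddle point and the minima on both sides kept as optimised at B3LYP-D3(BJ)/def2-SVP, the barrier in electronic energy above the separated molecules in the gas phase comes to 16.6 kcal/mol at B3LYP-D3(BJ)/def2-SVP, 20.9 kcal/mol at B3LYP-D3(BJ)/def2-TZVP, 22.1 kcal/mol at ωB97X-D/6-311+G(d,p), 24.1 kcal/mol at ωB97X-D/def2-TZVP and 21.2 kcal/mol at ωB97M-V/def2-TZVP.

The level of the geometries serves as the reference for the shifts. For the first of the three, set against B3LYP-D3(BJ)/def2-SVP, B3LYP-D3(BJ)/def2-TZVP//B3LYP-D3(BJ)/def2-SVP raises the barrier, counted from the separated molecules, by 4.3 kcal/mol; both barriers are in electronic energy in the gas phase. Next, set against B3LYP-D3(BJ)/def2-SVP, ωB97X-D/6-311+G(d,p)//B3LYP-D3(BJ)/def2-SVP raises the barrier, counted from the separated molecules, by 5.5 kcal/mol; both barriers are in electronic energy in the gas phase. Last, set against B3LYP-D3(BJ)/def2-SVP, ωB97X-D/def2-TZVP//B3LYP-D3(BJ)/def2-SVP raises the barrier, counted from the separated molecules, by 7.5 kcal/mol; both barriers are in electronic energy in the gas phase.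

The step leads to `COCc1cc(-c2ccc(F)cc2)ccn1` and `N#N`. The step has a reaction energy of -93.6 kcal/mol in electronic energy between the minima at the two ends of the path at B3LYP-D3(BJ)/def2-SVP in the gas phase. The step has a reaction energy of -98.6 kcal/mol in electronic energy between the minima at the two ends of the path at ωB97M-V/def2-TZVP//B3LYP-D3(BJ)/def2-SVP in the gas phase.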